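`C[C:1](=O)[C@@H:4](N)[CH2:3]O`

The bonds to be made and broken here all run between C1, C3, C4 and H3 of `C[C:1](=O)[C@@H:4](N)[CH2:3]O>>N/[CH:4]=[CH:3]\O.C[CH:1]=O`. In this step a carbon-hydrogen bond forms, a carbon-carbon bond breaks, a carbon-hydrogen bond breaks and a carbon-carbon single bond becomes a double bond; the steps of its class, steps that start from one molecule, taken from two public data sets and computed anew, all share this pattern of bonds between the same elements. The sorting looks at the changing bonds and at which of them share an atom, at nothing beyond in the molecule; the members hold up to 10 non-hydrogen atoms.

What are you starting from? `C[C:1](=O)[C@@H:4](N)[CH2:3]O` is one open-chain molecule, a ketone with a chain of four carbons. C1 is the carbonyl carbon, and it carries the ketone oxygen and a methyl group. Its neighbour C4 is a stereocentre, bearing an amino group and one hydrogen. C3 stands at the end of the chain as a methylene carbon with a hydroxyl group, and H3 is one of its two hydrogens.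

Where does H3 go? You can read that from the labels: C3-H3 breaks and C1-H3 forms, which puts H3 on the carbonyl carbon. And the carbon chain? C4-C1 breaks, cutting the chain between the carbonyl carbon and the carbon with the amino group, and C4-C3 rises to a double bond. What do you get? Two molecules: `C[CH:1]=O`, acetaldehyde, with the former H3 on C1 where C4 stood, and `N/[CH:4]=[CH:3]\O`, with the amino group on C4 and the hydroxyl group on C3, drawn cis across the new double bond. And at the saddle point? There C1, C4, C3 and H3, the reacting atoms, form a ring of four atoms.

Barriers from the minimum at the reactant end of the path, in electronic energy, in the gas phase, on geometries optimised at B3LYP-D3(BJ)/def2-SVP. This step's barrier reads 73.3 kcal/mol at B3LYP-D3(BJ)/def2-SVP and 77.1 kcal/mol at ωB97M-V/def2-TZVP, a move by +3.8 kcal/mol. The class's own record, 309 steps computed alike: a median move of +2.7 kcal/mol, eight of ten from +0.1 kcal/mol to +5.4 kcal/mol: this step lies inside that span. The barrier at ωB97M-V/def2-TZVP of a next step computed alike is estimated by its barrier at B3LYP-D3(BJ)/def2-SVP with the class's median added, give or take 2.7 kcal/mol: in the class itself that held for eight of ten or more of the steps. This step's own barriers, 73.3 kcal/mol at B3LYP-D3(BJ)/def2-SVP and 77.1 kcal/mol at ωB97M-V/def2-TZVP, differ by 3.8 kcal/mol; adding the median gives 76.0 kcal/mol and leaves 1.1 kcal/mol: within the allowance. This step belongs to the 309 steps counted.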